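At the reactant end of the path stand two partners, `c1cnc(-c2ccoc2)nn1` and `C#CC(C)C`, each with its bonds as drawn here. The whole step, with labels on the reacting atoms, is `c1cc(-[c:7]2nc[cH:9][n:4][n:3]2)co1.CC(C)[C:2]#[CH:8]>>CC(C)[c:2]1[cH:9]cn[c:7](-c2ccoc2)[cH:8]1.[N:3]#[N:4]`. The first partner is a six-membered ring with three nitrogen atoms and a furan ring as its substituent. Within that ring N3 and N4 are neighbours, C7 lies between N3 and a third nitrogen and carries the furan ring, and C9 carries hydrogen and is bonded to N4. The second partner is an alkyne with a terminal hydrogen. Its carbon C2 bears the isopropyl group, and its carbon C8 bears the hydrogen.

As drawn, from left to right, this step is a Diels-Alder reaction of a triazine or pyridazine with an alkyne in which dinitrogen leaves in the same kinetic step. From the saddle point the path followed at this level leads down to the aromatic ring and dinitrogen and passes the bicyclic adduct's geometry without stopping at a minimum.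

The drawing fixes the bookkeeping. C9-C2 and C7-C8 are the two new bonds, and C9-N4 and N3-C7 are the two that break. C9 and C7 are the atoms at which a forming and a breaking bond meet. N3 and N4 leave the ring as dinitrogen. The remaining product is a six-membered ring with one nitrogen atom, and it keeps the furan ring and the isopropyl group. What the drawing leaves open is where the energy maximum falls and how the four bonds share out their change.

What follows is electronic energy at B3LYP-D3(BJ)/def2-SVP in the gas phase, with each barrier counted from the complex of the two partners, wherever nothing else is named. Bond orders are Wiberg bond orders in the IAO basis.

Where does the transition state lie? The transition state is reached at 17% of the stretch of the path in which the bonds change. The atoms to look at there are C9 and C7. 17% of the way along the stretch of the path in which the bonds change, the electronic energy at B3LYP-D3(BJ)/def2-SVP in the gas phase lies 28.3 kcal/mol above the complex of the two partners; C9-C2 measures 2.12 Å (bond order 0.38), C7-C8 measures 2.16 Å (0.35), C9-N4 measures 1.39 Å (1.24), N3-C7 measures 1.40 Å (1.18). The calculation gives a 28.3 kcal/mol barrier above the complex of the two partners, in electronic energy at B3LYP-D3(BJ)/def2-SVP in the gas phase for this point. Beside it stands a 29.2 kcal/mol barrier above the complex of the two partners, in electronic energy at ωB97M-V/def2-TZVP//B3LYP-D3(BJ)/def2-SVP in the gas phase.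

How far have the four bonds come at this saddle point? At the transition state the four forming and breaking bonds stand, on average, at 21% of their change in bond order; under 40% counts as early and over 60% as late, so it is early; the per cent of the stretch measures something else, the place on the way. Which of the two new bonds has come further there? At the transition state, C9-C2 and C7-C8 are about equally far along. And the two breaking bonds? C9-N4 and N3-C7 are about equally far along at the transition state.

Do the bonds change together or one after the other? Along the path C9-C2 and C7-C8 change together, and along the path N3-C7 and C9-N4 change together. Along the path C9-C2 changes before C9-N4, and along the path C7-C8 changes before N3-C7. C9-C2 has made half of its change by 28% of the stretch of the path in which the bonds change, and C9-N4 has made half of its change by 68% of that stretch. The path runs in two stages through a single transition state, with no minimum between them.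

The bonds to look at next are C9-N4 and N3-C7, the two that break. 75% of the way along the stretch of the path in which the bonds change, the electronic energy at B3LYP-D3(BJ)/def2-SVP in the gas phase lies 20.6 kcal/mol below the complex of the two partners; C9-C2 measures 1.47 Å (bond order 1.11), C7-C8 measures 1.48 Å (1.11), C9-N4 measures 1.78 Å (0.57), N3-C7 measures 1.84 Å (0.51). The point at 75% of that stretch is not the path's end: its energy stands 72.0 kcal/mol above the minimum at the product end of the path. For the whole step the calculation finds a reaction energy of -92.6 kcal/mol between the minima at the two ends of the path, in electronic energy at B3LYP-D3(BJ)/def2-SVP in the gas phase.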